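`COC[C@]1(C(=O)OC)C[C@H:8]2[CH:1]=[N:3][C@@H:7]1[N:2]=[N:5]2>>COC[C@]1(C(=O)OC)C[CH:8]=[CH:1][N:3]=[CH:7]1.[N:5]#[N:2]`

`COC(=O)[C@@]1(OC(C)=O)C[C@H:8]2[CH:1]=[N:3][C@@H:7]1[N:2]=[N:5]2>>COC(=O)[C@@]1(OC(C)=O)C[CH:8]=[CH:1][N:3]=[CH:7]1.[N:5]#[N:2]`

Each of the two reactions drawn here, read from left to right, is a retro-Diels-Alder loss of dinitrogen from the bridged adduct of an azine and an alkene or allene.

One substituent separates these two: the quaternary ring carbon carries a methoxymethyl group in the methoxymethyl member and an acetoxy group in the acetoxy member. The methoxymethyl group is attached to that carbon through its methylene carbon, the acetoxy group through an oxygen. A methyl ester group sits on the same carbon in both.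

Each reactant is a bicycle with C7 and C8 as bridgeheads, joined by three bridges of two atoms each. One bridge is the azo unit N2=N5, with N2 on C7 and N5 on C8. The second is the imine unit, with C1 on C8 and N3 on C7. The third is the quaternary carbon, bonded to C7, plus a methylene carbon, bonded to C8.

For both reactions, C8-N5 breaks and N2-C7 breaks, and no bond forms between atoms that were apart. C8-C1 rises to a double bond, C7-N3 rises to a double bond, and N3-C1 drops to a single bond. N5-N2 ends as a triple bond.

The changed group is one bond away from C7, an atom that loses a bond. Its own ring carbon carries no label, and neither gains nor loses a bond. C8 lies further off, across the methylene carbon.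

The products are dinitrogen and a six-membered ring with one nitrogen, still bearing the quaternary carbon with both its substituents.

Electronic energy and the gas phase apply to every barrier here; the zero of both barriers is the reactant at its lowest located minimum; one set of geometries, from B3LYP-D3(BJ)/def2-SVP, serves both levels; two barriers that lie 1.0 kcal/mol or less apart count as too close to call.

At B3LYP-D3(BJ)/def2-SVP, the methoxymethyl member has a barrier of 9.5 kcal/mol and the acetoxy member one of 6.9 kcal/mol, a gap of 2.6 kcal/mol with the acetoxy member as the lower.

At ωB97M-V/def2-TZVP the calculation gives 13.6 kcal/mol for the methoxymethyl member and 10.4 kcal/mol for the acetoxy member; the acetoxy member's is the lower by 3.2 kcal/mol.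

The barriers move by +4.1 kcal/mol for the methoxymethyl member and by +3.5 kcal/mol for the acetoxy member between B3LYP-D3(BJ)/def2-SVP and ωB97M-V/def2-TZVP; the gap between the two, counted as the acetoxy member's barrier less the methoxymethyl member's, changes from -2.6 kcal/mol to -3.2 kcal/mol, by 0.6 kcal/mol.

Taking the counted pairs of the class together, 416 pairs of 385 reactions, the same change of level moves a barrier by 3.4 kcal/mol in the median and a pair's gap by 0.2 kcal/mol, sizes without sign; eight of ten gaps move by 0.4 kcal/mol or less; where the gap is called at B3LYP-D3(BJ)/def2-SVP, in 71 pairs, the order holds at ωB97M-V/def2-TZVP in 56, turns in none and is too close to call in 15; this pair is one of those counted.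

For a further pair of this class, the gap at ωB97M-V/def2-TZVP is estimated as the gap at B3LYP-D3(BJ)/def2-SVP, plus or minus 0.4 kcal/mol in eight cases of ten; the barriers themselves move at least twice as far: 3.4 kcal/mol in the median against 0.2 kcal/mol; what is counted is what the change of level does to a pair's gap, not the error of either level.

Here the gap moves by 0.6 kcal/mol, which is beyond the allowance of 0.4 kcal/mol; and the order stands: the lower barrier is the acetoxy member's at B3LYP-D3(BJ)/def2-SVP and at ωB97M-V/def2-TZVP.

How often such an estimate holds was counted on some computed cases of the class; for further cases it may hold less often.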